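In `Fc1cc(F)cc([CH2:8][OH:6])c1.FC[CH:2]=[O:7]>>Fc1cc(F)cc([CH:8]=[O:6])c1.FC[CH2:2][OH:7]`, the reacting carbon C8 carries the hydroxyl oxygen O6, the hydrogen H8 and a phenyl ring with fluorines at both meta positions, and the reacting carbon C2 is the carbonyl carbon of an aldehyde with a fluoromethyl group beside it. The step drawn here, read from left to right, is an uncatalysed transfer of two hydrogens from an alcohol to a carbonyl group. As drawn, H8-C8 and O6-H6 break, and H8-C2 and H6-O7 form. C8-O6 rises to a double bond, and C2-O7 drops to a single bond.

The forecaster pictured both hydrogens moving in one cyclic transition state. It reasoned that a hydrogen exchange with no metal or acid template should be slow. The forecaster thought the cyclic geometry would be tight. It expected the ring to delocalise the positive charge building at C8 on the departure of H8. The forecaster reasoned that the two fluorines would make that ring a poorer donor than plain phenyl. It argued that the fluoromethyl group would make C2 more electrophilic and would ease the arrival of H8. On the energy of the reaction, the forecaster reasoned that conjugation with the ring would stabilise the aldehyde formed. It reasoned that the fluoromethyl group would destabilise the carbonyl consumed. It concluded that both effects should make the exchange downhill.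

As a convention for the numbers, unless something else is named, an energy here is an electronic energy at ωB97M-V/def2-TZVP on geometries from B3LYP-D3(BJ)/def2-SVP in the gas phase and a barrier is counted from the separated molecules. In the calculation, the saddle point of this step has a barrier that comes to 25.6 kcal/mol above the separated molecules, in electronic energy at ωB97M-V/def2-TZVP//B3LYP-D3(BJ)/def2-SVP in the gas phase. The blind forecast of 36.0 kcal/mol for the barrier in electronic energy above the separated molecules at ωB97M-V/def2-TZVP//B3LYP-D3(BJ)/def2-SVP in the gas phase proved 10.4 kcal/mol too high.

The kinds of energy can now be taken in turn. Zero-point energy is the vibrational energy that a molecule keeps even in its lowest vibrational state. With this term included, the step has a barrier that comes to 23.2 kcal/mol above the separated molecules, in electronic energy with zero-point energy at ωB97M-V/def2-TZVP//B3LYP-D3(BJ)/def2-SVP in the gas phase. Enthalpy is the next kind, with a barrier that comes to 22.4 kcal/mol above the separated molecules, in enthalpy at ωB97M-V/def2-TZVP//B3LYP-D3(BJ)/def2-SVP in the gas phase. Free energy then gives a barrier that comes to 35.3 kcal/mol above the separated molecules, in free energy (harmonic, 1 atm) at ωB97M-V/def2-TZVP//B3LYP-D3(BJ)/def2-SVP in the gas phase. The treatment of the low modes is one further choice, and it leads to a barrier that comes to 36.5 kcal/mol above the separated molecules, in free energy (low modes after Grimme, 1 atm) at ωB97M-V/def2-TZVP//B3LYP-D3(BJ)/def2-SVP in the gas phase. The standard state is another, and the harmonic treatment has a barrier that comes to 33.4 kcal/mol above the separated molecules, in free energy (harmonic, 1 M) at ωB97M-V/def2-TZVP//B3LYP-D3(BJ)/def2-SVP in the gas phase. With the low modes after Grimme, that standard state comes with a barrier that comes to 34.6 kcal/mol above the separated molecules, in free energy (low modes after Grimme, 1 M) at ωB97M-V/def2-TZVP//B3LYP-D3(BJ)/def2-SVP in the gas phase.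

That leaves the question of where the step leads. The step has a reaction energy of -4.3 kcal/mol between the minima at the two ends of the path, in electronic energy at ωB97M-V/def2-TZVP//B3LYP-D3(BJ)/def2-SVP in the gas phase. It also has a reaction energy of -6.7 kcal/mol between the minima at the two ends of the path, in electronic energy at B3LYP-D3(BJ)/def2-SVP in the gas phase. It has as well a reaction energy of -5.8 kcal/mol between the separate, relaxed molecules of the two sides, in electronic energy at ωB97M-V/def2-TZVP//B3LYP-D3(BJ)/def2-SVP in the gas phase. The blind forecast of -6.0 kcal/mol for the reaction energy in electronic energy between the separate, relaxed molecules of the two sides at ωB97M-V/def2-TZVP//B3LYP-D3(BJ)/def2-SVP in the gas phase proved 0.2 kcal/mol too low, which counts as a hit.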